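Notes on one swapped group, starting from the drawing: `O=[S@:6](c1c(F)c(F)c(F)c(F)c1F)[O:9][CH2:5][C:8](Cl)=[CH2:4]>>O=[S:6](c1c(F)c(F)c(F)c(F)c1F)([CH2:4][C:8](Cl)=[CH2:5])=[O:9]`. S6 carries a doubly bonded oxygen, the pentafluorophenyl ring and O9. From O9 the chain runs to the methylene C5, then to C8 with its chlorine, then to the terminal methylene C4. C4-S6 forms and C5-O9 breaks. Along the chain, C8-C5 rises to a double bond and C4-C8 drops to a single bond, while O9-S6 rises to a double bond. The bond being made and the bond being broken sit in a loop of five atoms: S6, O9, C5, C8 and C4.

The partner to compare is `[CH2:4]=[C:8](Cl)[CH2:5][O:9][S@@:6](=O)c1ccc(C(C)=O)cc1`: same chain, same chlorine, with 4-acetylphenyl on sulfur in place of pentafluorophenyl. The varied group therefore stands directly on S6, an atom that gains a bond, and O9 next to it is the atom that gives up C5.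

Open questions. What does the swap do to the barrier? What happens at C4-S6, the bond forming at the changed atom? And at C5-O9, one atom away from it? Where does each step end?

Convention for these notes: the setting, unless another is named: electronic energy, ωB97M-V/def2-TZVP//B3LYP-D3(BJ)/def2-SVP, the gas phase, with a barrier measured from the reactant at its lowest located minimum. In the calculation, going from the pentafluorophenyl member to the 4-acetylphenyl member lowers the barrier in electronic energy above the reactant at its lowest located minimum at ωB97M-V/def2-TZVP//B3LYP-D3(BJ)/def2-SVP in the gas phase by 1.6 kcal/mol, from 39.4 kcal/mol to 37.8 kcal/mol.

Now the two saddle points, bond by bond. For anything on bond progress, bond orders are Wiberg bond orders in the IAO basis, at B3LYP-D3(BJ)/def2-SVP. The optimised structures have C4-S6 at 2.52 Å and C5-O9 at 2.06 Å at the transition state of the pentafluorophenyl member, against C4-S6 at 2.49 Å and C5-O9 at 2.01 Å at the transition state of the 4-acetylphenyl member. Set side by side, the two members are about the same in the C4-S6 distance, the share of its change in bond order that C4-S6 has made and the share of its change in bond order that C5-O9 has made, all at the transition state.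

Next, the breaking bond on its own: C5-O9 at the transition state of the 4-acetylphenyl member, 2.01 Å, is shorter than that bond at the transition state of the pentafluorophenyl member, 2.06 Å.

Within each member, which of the two bonds has come further? C5-O9 is further along than C4-S6 at the transition state of the pentafluorophenyl member, and at the transition state of the 4-acetylphenyl member, C4-S6 is less advanced than C5-O9. And where do the saddle points stand along the path? In the calculation, the transition state is central in both members.

Now the far end of the step, the sulfur product with its two oxygens: the reaction energy in electronic energy between the reactant and the product, each at its lowest located minimum at ωB97M-V/def2-TZVP//B3LYP-D3(BJ)/def2-SVP in the gas phase for the pentafluorophenyl member, -7.1 kcal/mol, is higher than that for the 4-acetylphenyl member, -9.7 kcal/mol.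

One more pair of barriers to set beside the ones above: the barrier in electronic energy above the reactant at its lowest located minimum at B3LYP-D3(BJ)/def2-SVP in the gas phase for the 4-acetylphenyl member, 37.0 kcal/mol, is lower than that for the pentafluorophenyl member, 40.6 kcal/mol.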